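Drawing first: `C[BH-:5](C)[O+:3]=[CH:6]Cc1cccc(C(F)(F)F)c1>>C[B:5](C)[O:3][CH2:6]Cc1cccc(C(F)(F)F)c1`. Start at boron. B5 carries two methyl groups and the hydrogen H5, has a formal minus charge, and is bound to O3. O3 has a formal plus charge and is double-bonded to C6. C6 holds one hydrogen of its own and a methylene group. That methylene leads straight to a benzene ring, and the ring has a trifluoromethyl group meta to the methylene. In plain terms, the reactant is dimethylborane attached by its boron to the carbonyl oxygen of an arylacetaldehyde, with C6 as the aldehyde carbon. O3 links boron and carbon, and the hydrogen that moves starts on one neighbour of O3 and ends on the other. In this step H5 goes from boron to carbon: the B5-H5 bond breaks, the H5-C6 bond forms, and C6-O3 drops to a single bond. The product is a borinic ester. What is new in it: C6 is a saturated carbon with two hydrogens, the former H5 among them, B5 is neutral and bears three groups, the two methyls and O3, and O3 has no formal charge. For this reaction's class there is a card (the numbers of one class's reactions, counted together), made from 44 reactions that we computed ourselves; as drawn, each is a hydride shift from boron to carbon in the Lewis adduct of a borane and a carbonyl compound; these reactions all start from the adduct of an aldehyde whose formyl group stands on a CH2 group, and borane or dimethylborane, and have their barrier counted from that adduct, not from the free reactants. A barrier counts from the minimum at the reactant end of the path; all energies are electronic, at ωB97M-V/def2-TZVP//B3LYP-D3(BJ)/def2-SVP in the gas phase. Eight of ten barriers of the card lie between 9.7 kcal/mol and 14.0 kcal/mol; the median is 12.6 kcal/mol. As an estimate for a member left out, the median of the others has a mean absolute error of 1.6 kcal/mol; for 73% of the members it lies within two kcal/mol. The other members' median gives this reaction 12.6 kcal/mol. 9.4 kcal/mol is the barrier from this reaction's own calculation. Held against the range that eight in ten of the card's barriers fill, this barrier lies under its lower end. The estimate is 3.2 kcal/mol too high; this miss is larger than the card's mean error, 1.6 kcal/mol. At the saddle point, H5-C6: between 1.92 Å and 2.12 Å in eight of ten of the card's reactions, 2.05 Å by the card's estimate, 1.92 Å in the calculation; B5-H5: between 1.24 Å and 1.26 Å in eight of ten of the card's reactions, 1.25 Å by the card's estimate, 1.25 Å in the calculation.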